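I start with the structures. The reactant is `O=[CH:2][NH:5]O[CH:4]=[O:7]`. N5 carries a hydrogen, a formyl group through C2, and an oxygen. That oxygen links on to C4, which is the carbon of a second formyl group, double bonded to O7. So N5 and C4 are two bonds apart, with one oxygen between them.

The product is `O=[CH:2][O:7][CH:4]1O[NH:5]1`. Here C4 sits in a ring of three atoms with N5 and the bridging oxygen. The formyl carbon C2 now hangs on O7.

I list what must happen. N5-C4 forms, and that closes the small ring. C2-O7 forms. N5-C2 breaks. C4-O7 drops to a single bond. The formyl group leaves nitrogen and lands on oxygen. The reacting atoms N5, C4, O7 and C2 make a ring of four atoms at the transition state.

My questions are these. Do the bond changes come one after the other, and if so, which goes first? Where on the path does the transition state lie? How high is the barrier?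

I need conventions before I go on. For the bonds, bond orders are Wiberg bond orders in the IAO basis and charges are IAO charges. For the energies, the level is B3LYP-D3(BJ)/def2-SVP in the gas phase and the energies are given in electronic energy, unless something else is named; a barrier is counted from the minimum at the reactant end of the path.

I walk the path from the reactant end. I stop at a point in the opening part of the stretch and look at the three bonds side by side: the ring-closing contact, the contact from the formyl carbon to O7, and the bond from nitrogen to the formyl carbon. The calculation gives this geometry: 26% into the stretch of the path in which the bonds change, the electronic energy at B3LYP-D3(BJ)/def2-SVP in the gas phase stands at 51.3 kcal/mol above the minimum at the reactant end of the path; N5-C4 is 1.69 Å long (bond order 0.41), C2-O7 is 2.31 Å long (0.05), N5-C2 is 1.48 Å long (0.90).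

That raises the sequence question directly. As for the ring closure and the new bond to oxygen, along the path N5-C4 changes before C2-O7. As for the ring closure and the bond that is given up, along the path N5-C2 lags behind N5-C4.

Next I look for the top of the path. The calculation finds that the transition state lies at 57% of the stretch of the path in which the bonds change. How far have the changes come there, judged as a whole? Judged by how far the bond changes have come, the transition state is central.

Now the height. The calculation gives a barrier of 66.6 kcal/mol in electronic energy above the minimum at the reactant end of the path at B3LYP-D3(BJ)/def2-SVP in the gas phase. On the same geometries, the second level gives a barrier of 62.1 kcal/mol in electronic energy above the minimum at the reactant end of the path at ωB97M-V/def2-TZVP//B3LYP-D3(BJ)/def2-SVP in the gas phase.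

I move on to the product end. What I want to see there is the three-membered ring, the place of the formyl carbon, and the energy that remains. At that end of the stretch, 100% into the stretch of the path in which the bonds change, the electronic energy at B3LYP-D3(BJ)/def2-SVP in the gas phase stands at 41.8 kcal/mol above the minimum at the reactant end of the path; N5-C4 is 1.42 Å long (bond order 0.97), C2-O7 is 1.42 Å long (0.89), N5-C2 is 2.35 Å long (0.05).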